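`O=C[C@@H]1[O:9][CH2:12][CH2:5]1>>O=C[C@H]([O+:9]=[CH-:12])[CH3:5]` is the first reaction, and I read it the way I read any scheme, by its bonds. C5-H12 forms. C12-H12 breaks and C5-C12 breaks. C12-O9 rises to a double bond. The three bonds among C5, C12 and H12 close a triangle; the bond from C12 to O9 lies outside it. The starting material `O=C[C@@H]1[O:9][CH2:12][CH2:5]1` is an oxetane with an aldehyde group. Its ring has four members, three carbons and one oxygen. The aldehyde group is attached to the ring carbon that is bonded to O9 on one side and to C5 on the other. That carbon is a stereocentre, and it keeps all four of its neighbours. C12 is a methylene carbon bonded to O9 and to C5, and H12 is one of its two hydrogens. C5 is the other ring methylene. H12 moves from C12 to its neighbour C5, the link between these two carbons is cut, and the ring is open at the end. The product `O=C[C@H]([O+:9]=[CH-:12])[CH3:5]` is an open chain. C5 now bears three hydrogens and is a methyl group on the old stereocentre. C12 keeps one hydrogen, is drawn with a formal negative charge, and is held by O9 alone, through a double bond. O9 is drawn with a formal positive charge. The aldehyde group comes through untouched.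

`C[c:8]1[nH][c:7](N)[c:10](N)[n:11]1>>C[C:8]12N[C:7]1(N)[C:10](N)=[N:11]2` is the second reaction. C7-C8 forms. Nothing in this drawing is cut outright. C7-C10 drops to a single bond, C10-N11 rises to a double bond, and C8-N11 drops to a single bond. The starting material `C[c:8]1[nH][c:7](N)[c:10](N)[n:11]1` is an imidazole. Its ring has five members, three carbons and two nitrogens. C8 bears a methyl group and is flanked by N11 and by the ring nitrogen that bears a hydrogen. C7 and C10 are the two neighbouring ring carbons, each with an amino group; C7 is bonded to the ring nitrogen with the hydrogen, C10 to N11. The new bond runs across the ring, from C7 to C8, two carbons that at the start are joined through the ring nitrogen with its hydrogen. The product `C[C:8]12N[C:7]1(N)[C:10](N)=[N:11]2` is bicyclic. A three-membered ring and a four-membered ring share one edge. One ring holds C7, C8 and the nitrogen with its hydrogen; the other holds C7, C8, N11 and C10. C7 and C8 each end with four single bonds, and the one double bond left in the skeleton lies between C10 and N11. The methyl group, both amino groups and every bond to hydrogen are the same at the end as at the start.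

Read off the drawings, the two have some things in common. Each starts from one ring compound with heteroatoms in the ring, each keeps its formula, and in each the groups attached to the ring stay what they were. They part in much else. The first reaction opens a ring, and the second reaction turns one ring into two. The first reaction ends with formal charges drawn on two atoms, the second reaction with none. The oxetane has two oxygens, one of them in a carbonyl group; the imidazole has four nitrogens. Set side by side, one or more of the bonds that form or break in the first reaction end at a hydrogen atom, in the second reaction none does; both start from one molecule and end as one.

Each barrier is counted from the minimum at the reactant end of the path; all stand at ωB97M-V/def2-TZVP on geometries from B3LYP-D3(BJ)/def2-SVP in the gas phase. Temperature 298.15 K; zero-point and thermal terms from a frequency calculation at B3LYP-D3(BJ)/def2-SVP. For the first reaction, in kcal/mol: 87.1 in electronic energy, 82.8 with zero-point energy, 82.8 as an enthalpy, 83.2 as a free energy (harmonic, 1 atm), 82.9 as a free energy (low modes after Grimme, 1 M). The second reaction's barrier in kcal/mol: electronic energy 83.0; with zero-point energy 80.8; enthalpy 80.6; free energy (harmonic, 1 atm) 81.5; free energy (low modes after Grimme, 1 M) 81.2. From 1 atm to 1 M neither free-energy barrier moves: in each reaction one species becomes one saddle point. What is left of the last step once the standard state is set aside, -0.3 in the first reaction and -0.3 kcal/mol in the second, is the low modes' treatment after Grimme.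

The ring opening moves H12 from carbon C12 to carbon C5, and among the 830 reactions from one molecule, where a hydrogen goes from carbon to carbon, the zero-point step has a median of -3.7 and its first and last tenth at -5.2 and -2.7 kcal/mol: the first reaction's, -4.3 kcal/mol, lies between these two tenths. In the cross-ring closure of the imidazole all four named atoms are carbon or nitrogen, and among the 5,257 reactions from one molecule with no hydrogen among the atoms whose bonds form or break the zero-point step has a median of -1.9 and its first and last tenth at -3.3 and -0.8 kcal/mol: the second reaction's, -2.2 kcal/mol, lies between these two tenths. Oxetane against imidazole, the calculation finds that adding zero-point energy moves the first reaction's barrier by -4.3 and the second reaction's by -2.2 kcal/mol: the first reaction's step is the lower by 2.1 kcal/mol. Counting bonds to hydrogen off the drawings gives six in the oxetane, all on carbon, and eight in the imidazole, three on carbon and five on nitrogen; the first reaction has six modes above 2,500 cm-1 in the reactant and five at the saddle point; the second has eight and eight; in both the first count equals the number of bonds to hydrogen atoms. C12-H12 is the bond to hydrogen that breaks in the oxetane; of the two zero-point steps the modes above 2,500 cm-1 give -4.6 in the first reaction and -0.2 kcal/mol in the second, 4.4 kcal/mol apart, the lower in the first reaction; all other modes together give +0.3 in the first and -2.0 kcal/mol in the second. Hydrogen shift on one side, skeleton change on the other: as in 79 of 100 pairs of this kind, the reaction with a hydrogen among the atoms whose bonds form or break has the lower zero-point step. In the first reaction the bond to hydrogen that is being broken has lost its stiff stretch at the saddle point: that motion has become the way over the barrier; half a quantum of a stretch near 3,000 cm-1, some 4 kcal/mol, is no longer there to be paid. Between the oxetane opening and the imidazole closure, in electronic energy the first reaction's barrier is the higher by 4.1 kcal/mol, in free energy (low modes after Grimme, 1 M) by 1.7 kcal/mol: the gap has shrunk by 2.4 kcal/mol.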